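In `FC(F)(F)[c:6]1[n:2][n:8][n:9](C2CC2)[n:3]1>>FC(F)(F)[C:6]#[N+:3][N-:9]C1CC1.[N:2]#[N:8]` two ring bonds have to break, C6-N2 and N9-N8. The ring runs through C6, N2, N8, N9 and N3 and returns to C6. The trifluoromethyl group stays on C6, and the cyclopropyl group stays on N9. C6-N3 rises to a triple bond in the open chain as drawn. N8-N2 rises to a triple bond, and N2 and N8 leave as dinitrogen. As drawn, from left to right, this step is a loss of dinitrogen from a 2,5-disubstituted tetrazole to a nitrile imine.

The saddle point of this step and the minima on both sides were optimised at B3LYP-D3(BJ)/def2-SVP; each other level here is a single point on those geometries. How high is that saddle point above the reactant? How far does the number differ when the dispersion term is taken away, when the basis set changes, and when the functional changes? And what is the energy of the whole step at each level? Unless something else is named, an energy here is an electronic energy at B3LYP-D3(BJ)/def2-SVP in the gas phase, and a barrier is counted from the reactant at its lowest located minimum.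

Start with the dispersion term: at B3LYP-D3(BJ)/def2-SVP, in electronic energy, the D3(BJ) dispersion term moves the barrier, counted from the reactant at its lowest located minimum, by 0.1 kcal/mol, which counts as about the same. Next comes a change of basis set alone: in electronic energy in the gas phase, the change from B3LYP-D3(BJ)/def2-SVP to B3LYP-D3(BJ)/6-31G(d)//B3LYP-D3(BJ)/def2-SVP moves the barrier, counted from the reactant at its lowest located minimum, by 0.7 kcal/mol, which counts as about the same. With the basis set kept and the functional changed, in electronic energy in the gas phase, the change from B3LYP-D3(BJ)/def2-SVP to ωB97X-D/def2-SVP//B3LYP-D3(BJ)/def2-SVP raises the barrier, counted from the reactant at its lowest located minimum, by 11.2 kcal/mol. Pairing that functional with a second basis set, in electronic energy in the gas phase, the change from B3LYP-D3(BJ)/def2-SVP to ωB97X-D/def2-TZVP//B3LYP-D3(BJ)/def2-SVP raises the barrier, counted from the reactant at its lowest located minimum, by 7.9 kcal/mol. Another functional on that same basis set brings the last case: in electronic energy in the gas phase, the change from B3LYP-D3(BJ)/def2-SVP to ωB97M-V/def2-TZVP//B3LYP-D3(BJ)/def2-SVP raises the barrier, counted from the reactant at its lowest located minimum, by 7.7 kcal/mol.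

Now the barriers themselves, in the same order of levels. Reaching the saddle point costs a barrier in electronic energy above the reactant at its lowest located minimum at B3LYP-D3(BJ)/def2-SVP in the gas phase that comes to 43.9 kcal/mol. Leaving out the dispersion term, the calculation arrives at a barrier in electronic energy above the reactant at its lowest located minimum at B3LYP/def2-SVP//B3LYP-D3(BJ)/def2-SVP in the gas phase that comes to 43.9 kcal/mol. The change of basis set comes with a barrier in electronic energy above the reactant at its lowest located minimum at B3LYP-D3(BJ)/6-31G(d)//B3LYP-D3(BJ)/def2-SVP in the gas phase that comes to 43.2 kcal/mol. The next functional carries a barrier in electronic energy above the reactant at its lowest located minimum at ωB97X-D/def2-SVP//B3LYP-D3(BJ)/def2-SVP in the gas phase that comes to 55.0 kcal/mol. Its second basis set shows a barrier in electronic energy above the reactant at its lowest located minimum at ωB97X-D/def2-TZVP//B3LYP-D3(BJ)/def2-SVP in the gas phase that comes to 51.8 kcal/mol. The last single point gives a barrier in electronic energy above the reactant at its lowest located minimum at ωB97M-V/def2-TZVP//B3LYP-D3(BJ)/def2-SVP in the gas phase that comes to 51.6 kcal/mol.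

Now the energy of the whole step, from the tetrazole to the two products, again in that order of levels. The step comes with a 24.7 kcal/mol reaction energy in electronic energy between the separate, relaxed molecules of the two sides at B3LYP-D3(BJ)/def2-SVP in the gas phase. Leaving out the dispersion term, the calculation arrives at a 21.9 kcal/mol reaction energy in electronic energy between the separate, relaxed molecules of the two sides at B3LYP/def2-SVP//B3LYP-D3(BJ)/def2-SVP in the gas phase. The change of basis set brings a 25.5 kcal/mol reaction energy in electronic energy between the separate, relaxed molecules of the two sides at B3LYP-D3(BJ)/6-31G(d)//B3LYP-D3(BJ)/def2-SVP in the gas phase. The next functional carries a 32.2 kcal/mol reaction energy in electronic energy between the separate, relaxed molecules of the two sides at ωB97X-D/def2-SVP//B3LYP-D3(BJ)/def2-SVP in the gas phase. Its second basis set shows a 25.2 kcal/mol reaction energy in electronic energy between the separate, relaxed molecules of the two sides at ωB97X-D/def2-TZVP//B3LYP-D3(BJ)/def2-SVP in the gas phase. The last single point gives a 25.4 kcal/mol reaction energy in electronic energy between the separate, relaxed molecules of the two sides at ωB97M-V/def2-TZVP//B3LYP-D3(BJ)/def2-SVP in the gas phase.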